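Which bonds does the step `O=C[C:9]([CH:7]=[CH2:2])=[CH2:1].C[C:4](c1ccco1)=[S:6]>>C[C@:4]1(c2ccco2)[CH2:1][C:9](C=O)=[CH:7][CH2:2][S:6]1` make and break, and what stands at the reacting atoms? As drawn, from left to right, this step is a hetero-Diels-Alder reaction of a diene with a thiocarbonyl compound. Two bonds form, C1-C4 and C2-S6. C4-S6 drops to a single bond, as do C1-C9 and C7-C2, the two double bonds of the diene; these three double bonds are gone on the product side. C9-C7, drawn single in the diene, rises to a double bond. The diene `[CH2:2]=[CH:7][C:9](=[CH2:1])C=O` is a chain of four carbons, C1, C9, C7 and C2, with a methylene group at each end. C9 also carries an aldehyde group, and C7 carries one hydrogen. The thiocarbonyl compound `C[C:4](=[S:6])c1ccco1` has S6 double-bonded to C4, and C4 bears a methyl group and a furan ring, joined through the ring carbon next to the furan oxygen. The product `C[C@:4]1(c2ccco2)[CH2:1][C:9](C=O)=[CH:7][CH2:2][S:6]1` is one molecule with a six-membered ring of five carbons and one sulfur, running S6, C4, C1, C9, C7, C2 and back to S6. C4 now has four different neighbours: S6, C1, the methyl group and the furan ring, and the drawing gives one configuration at this centre. In the ring, the aldehyde group stands on C9, one end of the double bond C9-C7. Reaction energies are differences between the separate, relaxed molecules of the two sides; the comparison is of electronic energies in the gas phase; the two levels differ in how the energy is computed, not in the structures: the geometries are those of B3LYP-D3(BJ)/def2-SVP. For this step the calculation gives a reaction energy of -36.3 kcal/mol at B3LYP-D3(BJ)/def2-SVP and of -41.3 kcal/mol at ωB97M-V/def2-TZVP: the reaction energy shifts by -5.0 kcal/mol. Over 160 counted steps of this class, the median shift is -3.8 kcal/mol, with eight of ten between -5.9 kcal/mol and -1.6 kcal/mol; this step is among those counted and lies inside that span. Given a further step of the class, the estimate of the reaction energy at ωB97M-V/def2-TZVP is the value at B3LYP-D3(BJ)/def2-SVP less 3.8 kcal/mol, with a margin of 2.2 kcal/mol, that span's farthest reach from its median; it is the shift's spread that the margin measures: how near either level comes to the true value is another matter; in this class the margin exceeds half of the median shift (2.2 kcal/mol against 3.8 kcal/mol): eight of ten counted steps shift the same way, by anything from -5.9 kcal/mol to -1.6 kcal/mol, so the rule gives the direction rather than the size. For this step the rule yields -36.3 kcal/mol less 3.8 kcal/mol, that is -40.1 kcal/mol, where ωB97M-V/def2-TZVP gives -41.3 kcal/mol, 1.2 kcal/mol away, inside the margin; taken over unchanged, the value at B3LYP-D3(BJ)/def2-SVP would lie 5.0 kcal/mol from the one at ωB97M-V/def2-TZVP.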